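Bonds to make and break in `C#[C:9][CH2:6][OH:2].C=[C:5]=[O:3]>>[O:2]=[CH2:6].C#[C:9][C:5](=C)[OH:3]`: C9-C5 and H2-O3 form, C6-C9 and O2-H2 break. In this step, as in every member of its class, a carbon-carbon bond forms, a hydrogen-oxygen bond forms, a carbon-carbon bond breaks, a hydrogen-oxygen bond breaks, a carbon-oxygen single bond becomes a double bond and a carbon-oxygen double bond becomes a single bond; the members are steps that start from two molecules, all from a public data set and recomputed here. In the steps of one class the same bonds change and the same ones share an atom; the members have at most 10 non-hydrogen atoms.

One partner is propargyl alcohol, `C#[C:9][CH2:6][OH:2]`, a chain of three carbons with a terminal alkyne at one end and a hydroxyl group at the other. C6 is its methylene carbon, bearing two hydrogens, O2 and C9. C9 is the inner alkyne carbon, triple-bonded to a terminal carbon that carries one hydrogen. O2 holds H2, the hydroxyl hydrogen. The other partner is ketene, `C=[C:5]=[O:3]`. Its central carbon, C5, has one double bond to O3 and another to a methylene end, and it bears no hydrogen. O3 is bonded to C5 alone. C6-O2 rises to a double bond, and C5-O3 drops to a single bond. At the saddle point the reacting atoms form a ring of six atoms. Two molecules come out: formaldehyde, `[CH2:6]=[O:2]`, made of C6 and O2 with the two methylene hydrogens, and the enol `C#[C:9][C:5](=C)[OH:3]`, in which C5 now bears the alkyne through C9, a hydroxyl group through O3, and its methylene end.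

On geometries from B3LYP-D3(BJ)/def2-SVP throughout: electronic energies in the gas phase, with barriers from the separated molecules. This step's barrier is 35.7 kcal/mol at B3LYP/def2-SVP and 30.8 kcal/mol at B3LYP-D3(BJ)/def2-SVP: it moves by -4.9 kcal/mol. The class's own record, 119 steps computed alike: a median move of -6.4 kcal/mol, eight of ten from -8.1 kcal/mol to -5.0 kcal/mol: this step lies over the upper end of that span. A next step of this class computed alike: its barrier at B3LYP/def2-SVP plus the class's median, give or take 1.7 kcal/mol, is what to expect at B3LYP-D3(BJ)/def2-SVP: it held in eight of ten or more of these steps. Left as it stands, this step's 35.7 kcal/mol at B3LYP/def2-SVP lies 4.9 kcal/mol from its barrier at B3LYP-D3(BJ)/def2-SVP; once the median is added the distance is 1.5 kcal/mol (the sum: 29.3 kcal/mol): within the allowance; the allowance is the longer of the span's two sides from the median, so a step beyond the end nearer the median can still lie within the allowance. This step is one of the 119 steps counted. On the same geometries the more reliable ωB97M-V/def2-TZVP gives this step a barrier of 43.2 kcal/mol.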